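Reacting atoms as drawn, in `[N-:3]=[N+:9]=[O:2].COc1ccc(C[C:7]#[CH:4])cc1>>COc1ccc(C[c:7]2[n:3][n:9][o:2][cH:4]2)cc1`: C4 is the end of the alkyne and carries only its hydrogen, while C7 carries the methylene group that links the alkyne to a benzene ring. The step drawn here, read from left to right, is a 1,3-dipolar cycloaddition of nitrous oxide to an alkyne. In the alkyne partner, `[CH:4]#[C:7]Cc1ccc(OC)cc1`, a methoxy group stands on the benzene ring, para to that methylene. Nitrous oxide, `[N-:3]=[N+:9]=[O:2]`, is an unbranched chain of three atoms: terminal N3 with the formal negative charge, central N9 with the formal positive charge, and terminal O2 with no formal charge. Two bonds form: O2-C4 joins the oxygen end of the chain to the hydrogen-bearing alkyne carbon, and N3-C7 joins the nitrogen end to the alkyne carbon that bears the methylene. At the saddle point the reacting atoms form a ring of five atoms. C4-C7, the triple bond of the alkyne, drops to a double bond, and O2-N9, drawn double in nitrous oxide, drops to a single bond. What is new in the product is an oxadiazole ring, with C4 bearing its hydrogen and C7 its methylene. Both barriers count from the separated molecules, at B3LYP-D3(BJ)/def2-SVP, with geometries and harmonic frequencies of that level, as ideal gases at 298.15 K and 1 atm each; in this class two molecules meet at the saddle point. From electronic to Gibbs free energy a barrier adds three changes: zero-point energy, thermal enthalpy, and entropy times minus the temperature. In free energy the barrier of this step reads 34.8 kcal/mol, in electronic energy 23.1 kcal/mol: they differ by the correction, +11.7 kcal/mol. Taken alone the entropy term amounts to +11.4 kcal/mol; joining two freely moving molecules into one unit at the saddle point trades translation and rotation for vibration. Four in five corrections among 119 counted steps of this class fall between +10.5 kcal/mol and +12.3 kcal/mol; the median is +11.0 kcal/mol; the step told here lies inside that range. Adding 11.0 kcal/mol to the electronic barrier of each of these steps gave the one in free energy to within 1.3 kcal/mol in at least four cases in five: the margin to keep. For this step the sum is 34.1 kcal/mol, the computed barrier 34.8 kcal/mol: a gap of 0.7 kcal/mol, inside the margin.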